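In `CO[C:8]1=[N:2][C@@H:4](C)[CH2:1]1` a methoxy group sits on C8, a methyl group and one hydrogen sit on C4, and C1 is a methylene carbon with two hydrogens. The ring has four members, three carbons and one nitrogen. N2 has two neighbours, C8 and C4, and carries no group of its own. The one double bond of the ring is C8-N2, so the methoxy group stands on a ring carbon that is doubly bonded to nitrogen. C4 is the stereocentre of the ring; it lies between N2 and C1, while C1 lies between C4 and C8. The reaction as drawn is `CO[C:8]1=[N:2][C@@H:4](C)[CH2:1]1>>CO[C:8](/[N:2]=[CH:4]/C)=[CH2:1]`. The same atoms stand on both sides: nothing enters, nothing leaves, and no hydrogen changes its carbon. The right-hand side is an open chain, so one ring bond has to go. Reading the chain from its methylene end gives C1, C8, N2, C4, and the one pair of ring neighbours not adjacent in that sequence is C1 and C4. C1-C4 breaks. C1-C8 rises to a double bond, N2-C4 rises to a double bond, and C8-N2 drops to a single bond. All four ring bonds therefore change, and no new bond forms between atoms that were unconnected. The drawn product has two double bonds joined through the single bond C8-N2, with the methylene carbon at one end of the chain and C4 at the other. The methoxy group stays on C8 and the methyl group on C4. The stereocentre at C4 is absent from the product as drawn. How high is the barrier to this ring opening? Energies are electronic, at B3LYP-D3(BJ)/def2-SVP; the barrier is counted from the minimum at the reactant end of the path; each number in a solvent rests on single points at the gas-phase geometries and is set against the gas phase; 0.5 kcal/mol or less counts as about the same. The calculation gives the ring opening a barrier of 34.2 kcal/mol in the gas phase. With the conductor-like model, acetonitrile raises the barrier by 0.3 kcal/mol; toluene raises it by 0.2 kcal/mol: both count as about the same as in the gas phase. With SMD, acetonitrile raises the barrier by 1.2 kcal/mol; toluene raises it by 0.9 kcal/mol. Between the conductor-like model and SMD the barrier differs most for acetonitrile: by 0.9 kcal/mol, SMD's being the higher. The charges are IAO charges. The labelled atoms are C1, the methylene carbon; C8, the ring carbon bearing the methoxy group; N2, the ring nitrogen; and C4, the ring carbon bearing the methyl group; at them C1-C4 breaks, C1-C8 and N2-C4 each rise to a double bond, and C8-N2 drops to a single bond. At the transition state the labelled atoms bear 0.13 e more charge, signs aside, than at the reactant end of the path. In every 100 steps computed alike whose labelled atoms bear over 0.10 e more charge, signs aside, at the transition state, acetonitrile in the conductor-like model lowers the barrier in 64, raises it in 15 and leaves it about the same in 21: this step belongs to the 21 with about the same barrier; in SMD acetonitrile raises this step's barrier.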